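Which bonds change when these two molecules meet, and how large is the barrier to that change?

Look at the groups on the reacting atoms in the drawing, `C=C[C:3]#[N+:5][O-:6].C1COC([C:1]#[N:2])O1>>C=C[c:3]1[n:5][o:6][c:1](C2OCCO2)[n:2]1`.

As drawn, from left to right, this step is a 1,3-dipolar cycloaddition of a nitrile oxide to a nitrile.

The first molecule, `C=C[C:3]#[N+:5][O-:6]`, carries a vinyl group on C3. That carbon is joined by a triple bond to N5, which bears a formal positive charge, and N5 holds O6, which bears a formal negative charge. The reacting chain of this molecule therefore runs C3, N5, O6, with the vinyl group at its carbon end and no further group at its oxygen end.

The second molecule, `[N:2]#[C:1]C1OCCO1`, has a cyano group, with C1 joined to N2 by a triple bond. N2 bears nothing else. C1 is attached to a ring carbon that stands between two oxygen atoms and also bears one hydrogen. The rest of that saturated ring, a dioxolane, is two methylene groups, and none of its bonds changes in the drawing.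

Now the changes between the labelled atoms. Two bonds form: C3-N2 joins the carbon end of the first molecule to the nitrogen of the cyano group, and O6-C1 joins the oxygen end to the cyano carbon. The triple bonds C3-N5 and N2-C1 lose their triple character as drawn, and each becomes a bond of the new ring.

What is new in the product is an oxadiazole ring with no formal charges, in which C3 bears the vinyl group and C1 bears the dioxolane ring.

Counted from the separated molecules; in this class two molecules meet at the saddle point; all at B3LYP-D3(BJ)/def2-SVP in the gas phase, the geometries and harmonic frequencies too. The energy that vibrations keep at absolute zero, the zero-point energy, differs between starting point and saddle point: that difference is added. In electronic energy 8.1 kcal/mol, with zero-point energy 9.0 kcal/mol: this reaction's correction comes to +0.9 kcal/mol. 56 reactions counted for the class: a median correction of +0.7 kcal/mol, four in five between +0.4 kcal/mol and +1.2 kcal/mol. What to try on a further reaction of the class: add 0.7 kcal/mol, allow a margin of 0.5 kcal/mol; at least four cases in five stayed inside that. For this reaction the sum is 8.8 kcal/mol, the computed barrier 9.0 kcal/mol: a gap of 0.2 kcal/mol, inside the margin.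

How often such an estimate holds was counted on some computed cases of the class; for further cases it may hold less often.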